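`C[C:3]#[C:4]C.Fc1c(F)c(F)c([S:1][OH:2])c(F)c1F`

Exam question: what does exchanging the pentafluorophenyl group on S1 for the dimethoxymethyl group do to the step `C[C:3]#[C:4]C.Fc1c(F)c(F)c([S:1][OH:2])c(F)c1F>>C/[CH:3]=[C:4](\C)[S@:1](c1c(F)c(F)c(F)c(F)c1F)=[O:2]`, and what differs at its transition state?

C3-H2 and C4-S1 have to form, and O2-H2 has to break. H2 moves from O2 to C3 of the alkyne, and S1 attaches to C4, in the same step. O2 stays on S1. C3-C4, a triple bond in the alkyne, is a double bond in the product as drawn, and S1-O2 goes from a single to a double bond as drawn. The pentafluorophenyl member brings `Fc1c(F)c(F)c([S:1][OH:2])c(F)c1F` and the dimethoxymethyl member brings `COC(OC)[S:1][OH:2]`; both meet the same alkyne, `CC#CC`.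

The group that varies is bonded directly to S1. S1 gains a bond in this step, and O2, its neighbour, loses H2. Two questions are open. How high is the barrier in each member? And how do the reacting bonds stand at each transition state?

For the energies in this answer, unless the sentence names something else, read every energy as electronic energy at ωB97M-V/def2-TZVP on geometries from B3LYP-D3(BJ)/def2-SVP in the gas phase and every barrier as measured from the separated molecules. On the barrier, going from the pentafluorophenyl member to the dimethoxymethyl member lowers the barrier in electronic energy above the separated molecules at ωB97M-V/def2-TZVP//B3LYP-D3(BJ)/def2-SVP in the gas phase by 2.6 kcal/mol, from 19.2 kcal/mol to 16.6 kcal/mol.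

Now the two transition states. The transition state is central in both members. S1 carries the change. The bond to ask about next is C4-S1. C4-S1 at the transition state of the pentafluorophenyl member, 2.45 Å, is longer than that bond at the transition state of the dimethoxymethyl member, 2.39 Å. For the change in bonding, bond orders are Wiberg bond orders in the IAO basis, at B3LYP-D3(BJ)/def2-SVP. C4-S1 stands at 37% of its change in bond order at the transition state of the pentafluorophenyl member, and C4-S1 stands at 42% of its change in bond order at the transition state of the dimethoxymethyl member.

O2 is bonded to S1. The next bond to look at is O2-H2. O2-H2 at the transition state of the dimethoxymethyl member, 1.19 Å, is shorter than that bond at the transition state of the pentafluorophenyl member, 1.24 Å. In terms of bond order, O2-H2 stands at 47% of its change in bond order at the transition state of the pentafluorophenyl member, and O2-H2 stands at 42% of its change in bond order at the transition state of the dimethoxymethyl member.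

H2 arrives at C3, the neighbour of C4. How long is C3-H2 in each member? C3-H2 at the transition state of the pentafluorophenyl member, 1.36 Å, is shorter than that bond at the transition state of the dimethoxymethyl member, 1.41 Å. As for its bond order, the share of its change in bond order that C3-H2 has made at the transition state of the pentafluorophenyl member, 45%, and that at the transition state of the dimethoxymethyl member, 41%, are about the same.

How do the two bonds at H2 stand against each other within each member? At the transition state of the pentafluorophenyl member, O2-H2 and C3-H2 are about equally far along, and at the transition state of the dimethoxymethyl member, O2-H2 and C3-H2 are about equally far along.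

The step ends in `C/C=C(\C)[S@@](=O)c1c(F)c(F)c(F)c(F)c1F` for the pentafluorophenyl member and in `C/C=C(\C)[S@@](=O)C(OC)OC` for the dimethoxymethyl member. At that end of the path, the reaction energy in electronic energy between the separate, relaxed molecules of the two sides at ωB97M-V/def2-TZVP//B3LYP-D3(BJ)/def2-SVP in the gas phase for the dimethoxymethyl member, -25.8 kcal/mol, is lower than that for the pentafluorophenyl member, -23.7 kcal/mol. A second pair of barriers stands beside the first: the barrier in electronic energy above the separated molecules at B3LYP-D3(BJ)/def2-SVP in the gas phase for the pentafluorophenyl member, 12.9 kcal/mol, is higher than that for the dimethoxymethyl member, 10.2 kcal/mol.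

Does the C4-S1 distance at the transition state go along with the barrier here?

In this pair the lower barrier in electronic energy above the separated molecules at ωB97M-V/def2-TZVP//B3LYP-D3(BJ)/def2-SVP in the gas phase goes with the shorter C4-S1 distance at the transition state.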